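`COCC(C)(C)[CH:3]=[O+:7][BH-:4](C)C`

Let me see what sits where. B4 carries two methyl groups and the hydrogen H4, and it is bound to O7. C3 carries one hydrogen and a quaternary carbon, and that carbon bears two methyl groups and a methoxymethyl arm. O7 stands between C3 and B4, with a formal plus on O7 and a formal minus on B4. Here is the step: `COCC(C)(C)[CH:3]=[O+:7][BH-:4](C)C>>COCC(C)(C)[CH2:3][O:7][B:4](C)C`. As drawn, from left to right, this step is a hydride shift from boron to carbon in the Lewis adduct of a borane and a carbonyl compound.

I read the changes off the drawing. B4-H4 breaks and H4-C3 forms. C3-O7 drops to a single bond. Both formal charges are gone on the right.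

I take the barrier next. The forecaster reasoned that C3 would carry a good deal of positive character. It reasoned that the two methyl groups on boron would make H4 more willing to leave, which would lower the barrier. The forecaster thought the quaternary carbon next to C3 would stand in the way of H4. That should keep a real barrier in place.

Then the energy of the whole step. The forecaster reasoned that the product would trade the carbon-oxygen pi bond and the B4-H4 bond for H4-C3 and a very strong boron-oxygen bond. It expected the charge separation to disappear as well. The step should then run strongly downhill.

Now I need a number. Energies are given in electronic energy at ωB97M-V/def2-TZVP//B3LYP-D3(BJ)/def2-SVP in the gas phase, unless something else is named, and a barrier is counted from the reactant at its lowest located minimum. The calculation gives a barrier of 12.9 kcal/mol in electronic energy above the reactant at its lowest located minimum at ωB97M-V/def2-TZVP//B3LYP-D3(BJ)/def2-SVP in the gas phase. The blind forecast of 11.0 kcal/mol for the barrier in electronic energy above the reactant at its lowest located minimum at ωB97M-V/def2-TZVP//B3LYP-D3(BJ)/def2-SVP in the gas phase was 1.9 kcal/mol too low, which counts as a hit.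

That is one number for one saddle point. I go through the kinds of energy, one at a time. The zero-point term brings me to a barrier of 12.1 kcal/mol in electronic energy with zero-point energy above the reactant at its lowest located minimum at ωB97M-V/def2-TZVP//B3LYP-D3(BJ)/def2-SVP in the gas phase. Next I write a barrier of 11.9 kcal/mol in enthalpy above the reactant at its lowest located minimum at ωB97M-V/def2-TZVP//B3LYP-D3(BJ)/def2-SVP in the gas phase. After that I have a barrier of 11.8 kcal/mol in free energy (harmonic, 1 atm) above the reactant at its lowest located minimum at ωB97M-V/def2-TZVP//B3LYP-D3(BJ)/def2-SVP in the gas phase. The treatment of the low modes gives a barrier of 12.2 kcal/mol in free energy (low modes after Grimme, 1 atm) above the reactant at its lowest located minimum at ωB97M-V/def2-TZVP//B3LYP-D3(BJ)/def2-SVP in the gas phase.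

The standard state of a free energy for a dissolved species is unit molarity, a reference concentration in place of a reference pressure. With that choice I get a barrier of 11.8 kcal/mol in free energy (harmonic, 1 M) above the reactant at its lowest located minimum at ωB97M-V/def2-TZVP//B3LYP-D3(BJ)/def2-SVP in the gas phase. The low modes treated the other way give a barrier of 12.2 kcal/mol in free energy (low modes after Grimme, 1 M) above the reactant at its lowest located minimum at ωB97M-V/def2-TZVP//B3LYP-D3(BJ)/def2-SVP in the gas phase.

Now I keep the structures and change the method. On the geometries optimised at B3LYP-D3(BJ)/def2-SVP, the saddle point's and those of the minima on both sides, the barrier in electronic energy above the reactant at its lowest located minimum in the gas phase comes to 14.1 kcal/mol at B3LYP-D3(BJ)/def2-SVP, 13.4 kcal/mol at B3LYP-D3(BJ)/6-31G(d), 12.9 kcal/mol at M06-2X/def2-TZVP, 12.9 kcal/mol at PBE0-D3(BJ)/def2-SVP and 12.9 kcal/mol at ωB97M-V/def2-TZVP. I set each one against the method of the geometries. To start, going from B3LYP-D3(BJ)/def2-SVP to B3LYP-D3(BJ)/6-31G(d)//B3LYP-D3(BJ)/def2-SVP, in electronic energy in the gas phase, moves the barrier, counted from the reactant at its lowest located minimum, by 0.7 kcal/mol, which counts as about the same. Next, going from B3LYP-D3(BJ)/def2-SVP to M06-2X/def2-TZVP//B3LYP-D3(BJ)/def2-SVP, in electronic energy in the gas phase, lowers the barrier, counted from the reactant at its lowest located minimum, by 1.2 kcal/mol. Then, going from B3LYP-D3(BJ)/def2-SVP to PBE0-D3(BJ)/def2-SVP//B3LYP-D3(BJ)/def2-SVP, in electronic energy in the gas phase, lowers the barrier, counted from the reactant at its lowest located minimum, by 1.2 kcal/mol.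

Now the end of the step. The path closes with a reaction energy of -47.4 kcal/mol in electronic energy between the minima at the two ends of the path at ωB97M-V/def2-TZVP//B3LYP-D3(BJ)/def2-SVP in the gas phase. I also note a reaction energy of -47.3 kcal/mol in electronic energy between the minima at the two ends of the path at B3LYP-D3(BJ)/def2-SVP in the gas phase. The calculation adds a reaction energy of -47.0 kcal/mol in electronic energy between the separate, relaxed molecules of the two sides at ωB97M-V/def2-TZVP//B3LYP-D3(BJ)/def2-SVP in the gas phase. The blind forecast of -33.0 kcal/mol for the reaction energy in electronic energy between the separate, relaxed molecules of the two sides at ωB97M-V/def2-TZVP//B3LYP-D3(BJ)/def2-SVP in the gas phase was 14.0 kcal/mol too high.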